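`C[Se@:1](=[O:7])[CH2:9][CH2:6]c1ccccc1F>>C[Se:1][OH:7].Fc1ccccc1[CH:6]=[CH2:9]`

`CC(=O)N[CH2:6][CH2:9][Se@@:1](C)=[O:7]>>CC(=O)N[CH:6]=[CH2:9].C[Se:1][OH:7]`

Taken from left to right as drawn, the one reaction is a selenoxide syn elimination and so is the other.

Single change between the two: a 2-fluorophenyl group on C6 in the 2-fluorophenyl member, an acetamido group on C6 in the acetamido member. Left-hand side of each: one molecule, a chain running from C6 through C9 to Se1, with Se1 carrying a methyl group and a double bond to O7, and C6 carrying H6. Right-hand side of each: two molecules. One is a small selenium compound, with the methyl group on Se1, O7 joined to Se1, and the former H6 on O7. The other is an alkene, with C6 and C9 as its two double-bonded carbons. New on the right-hand side: H6-O7 forms, and C6-C9 rises to a double bond. Gone from the left-hand side: H6-C6 and C9-Se1 break. The selenium-oxygen link is drawn double on the left-hand side and single on the right-hand side. The changed group sits directly on C6, an atom whose bonds change, on both sides; on the left-hand side C6 is next to C9, and on the right-hand side the group belongs to the alkene. In the 2-fluorophenyl member a ring carbon is joined to C6, and the fluorine stands on the ring carbon next to that one. In the acetamido member the nitrogen is joined to C6, and the carbonyl carbon stands on that nitrogen.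

Lower means more negative or less positive, and a lower member is named only where the two differ by more than 1.0 kcal/mol; structures are not part of the comparison: reactants and products are those optimised at B3LYP-D3(BJ)/def2-SVP for both levels; both reaction energies are defined alike: the difference between the separate, relaxed molecules of the two sides, with the left-hand side subtracted; neither the kind of energy nor the medium changes: each number is an electronic reaction energy in the gas phase.

At B3LYP-D3(BJ)/def2-SVP the reaction energy of the 2-fluorophenyl member is 2.6 kcal/mol and that of the acetamido member 0.1 kcal/mol; the two differ by 2.5 kcal/mol, with the acetamido member the lower.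

The reaction energies at B3LYP-D3(BJ)/def2-TZVP are 2.7 kcal/mol (the 2-fluorophenyl member) and -0.1 kcal/mol (the acetamido member): a difference of 2.8 kcal/mol, and the acetamido member lies lower.

The acetamido member's reaction energy less the 2-fluorophenyl member's equals the energy of an exchange on paper, in which the acetamido member's reaction runs forwards and the 2-fluorophenyl member's backwards.

Putting B3LYP-D3(BJ)/def2-TZVP in place of B3LYP-D3(BJ)/def2-SVP shifts the 2-fluorophenyl member's reaction energy by +0.1 kcal/mol and the acetamido member's by -0.2 kcal/mol; that takes the difference from -2.5 kcal/mol to -2.8 kcal/mol: a change of 0.3 kcal/mol.

From 64 reactions of this class 62 pairs were formed and counted: a pair's difference changes by a median of 0.3 kcal/mol, against 0.4 kcal/mol for a reaction energy alone, both as sizes; in eight pairs out of ten the change is 0.8 kcal/mol or less; for the 46 pairs that can be ranked at B3LYP-D3(BJ)/def2-SVP, the ranking at B3LYP-D3(BJ)/def2-TZVP is the same in 43, reversed in none and too close to call in 3; this pair is part of that count.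

Looking ahead to the next pair of this class, the difference at B3LYP-D3(BJ)/def2-SVP is kept as the estimate at B3LYP-D3(BJ)/def2-TZVP, with 0.8 kcal/mol either way covering eight cases out of ten; the lower member stays the lower in 43 of 46 pairs that can be ranked; the 0.3 kcal/mol of a difference compares with 0.4 kcal/mol for a reaction energy on its own: larger, though not double; what is measured is the change of level, not the error of either level.

In this pair the difference changes by 0.3 kcal/mol, within the rule's 0.8 kcal/mol; and the acetamido member keeps the lower reaction energy from B3LYP-D3(BJ)/def2-SVP to B3LYP-D3(BJ)/def2-TZVP.

How often such an estimate holds was counted on some computed cases of the class; for further cases it may hold less often.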